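The forecaster could see the drawn step, the bonds that change, the level of theory and the medium, and that was all; every number from the calculation stayed hidden from it. Here is the step: `COC(=O)c1cc[c:7]([O:3]/[C:9](C)=[N:1]/C)cc1>>COC(=O)c1cc[c:7]([N:1](C)[C:9](C)=[O:3])cc1`. The step drawn here, read from left to right, is a Chapman rearrangement.

Read it as you would any scheme. In the reactant the benzene ring is tied through C7 to O3, and O3 is tied to C9. C9 carries a methyl group and a double bond to N1, and N1 bears a methyl group of its own. The ester group stands across the ring from C7. In the product N1 sits on C7, and C9 carries a double bond to O3. So C7-N1 forms and C7-O3 breaks, while O3-C9 rises to a double bond and C9-N1 drops to a single bond.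

The forecaster reasoned that the lone pair on N1 would attack C7 as C7-O3 broke. The forecaster pictured C7, O3, C9 and N1 closed into one ring at the transition state. The forecaster expected the ester group to ease the attack on the benzene ring, but it also expected the tight ring of four atoms and the disturbed benzene ring to cost energy. The forecaster concluded that these costs should outweigh the help from the ester group. The forecaster argued that the forming and breaking bonds should stretch to a similar extent, and it concluded that the transition state should be central. The forecaster reasoned that oxygen should sit closer to carbon than nitrogen, so C7-O3 should be slightly shorter than C7-N1 at that point.

Now for the energies: what follows is electronic energy at ωB97M-V/def2-TZVP on geometries from B3LYP-D3(BJ)/def2-SVP in the gas phase wherever nothing else is named, with each barrier counted from the reactant at its lowest located minimum. Across the whole step the calculation finds a reaction energy of -19.2 kcal/mol in electronic energy between the separate, relaxed molecules of the two sides at ωB97M-V/def2-TZVP//B3LYP-D3(BJ)/def2-SVP in the gas phase. The climb to the transition state comes out as a barrier of 37.3 kcal/mol in electronic energy above the reactant at its lowest located minimum at ωB97M-V/def2-TZVP//B3LYP-D3(BJ)/def2-SVP in the gas phase. The blind forecast of 35.0 kcal/mol for the barrier in electronic energy above the reactant at its lowest located minimum at ωB97M-V/def2-TZVP//B3LYP-D3(BJ)/def2-SVP in the gas phase lies 2.3 kcal/mol under the calculated value.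

Next come the two bonds on C7. The oxygen side has a C7-O3 distance of 1.38 Å at the reactant end of the path and then a C7-O3 distance of 1.65 Å at the transition state. The forecast of 1.85 Å for C7-O3 is 0.20 Å longer than the calculated value. The nitrogen side has a C7-N1 distance of 1.42 Å at the product end of the path, against a C7-N1 distance of 1.78 Å at the transition state. The forecast of 2.00 Å for C7-N1 is 0.22 Å longer than the calculated value.

For the electrons in these bonds, by bond order is meant the Wiberg bond order in the IAO basis, by charge the IAO charge, at B3LYP-D3(BJ)/def2-SVP. The calculation places -0.32 e on N1 at the reactant end of the path, against -0.21 e on N1 at the transition state. On the other end of the shift it places -0.32 e on O3 at the reactant end of the path, against -0.38 e on O3 at the transition state. The transition state shows a bond order of 0.54 for C7-N1 beside a bond order of 0.63 for C7-O3. Around C9 it shows a bond order of 1.25 for O3-C9 beside a bond order of 1.56 for C9-N1. C7-N1 has covered 52% of the way to its product bond order, and C7-O3 has covered 38% of the way to its product bond order. The two forming and breaking bonds have made 45% of their change in bond order on average. Along the path the bonds change in one stage. The blind forecast that the transition state would be central holds: the transition state is central.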